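`CC[N:4]=[N+:2]=[N-:5].C/[CH:7]=[CH:9]/[N+](=O)[O-]`

Two bonds have to be made here, N4-C9 and N5-C7, and you can see both in `CC[N:4]=[N+:2]=[N-:5].C/[CH:7]=[CH:9]/[N+](=O)[O-]>>CC[N:4]1[N:2]=[N:5][C@@H:7](C)[C@@H:9]1[N+](=O)[O-]`. Nothing is drawn as breaking outright. C9-C7 drops to a single bond. N4-N2 drops to a single bond as well. As drawn, from left to right, this step is a 1,3-dipolar cycloaddition of an azide to an alkene.

Which group sits where? The ethyl group stands on N4, the nitro group on C9 and the methyl group on C7. Read the product and you find a ring of five atoms: N4, N2, N5, C7 and C9. At the saddle point, the reacting atoms form a ring of five atoms.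

Where do the geometries come from? The saddle point and the minima on both sides were optimised at B3LYP-D3(BJ)/def2-SVP in the gas phase, and every other level you meet today is a single point on those geometries. Now ask yourself three things. How high is this barrier at the geometry's own level? What does each other level do to that number? And what becomes of the reaction energy?

The setting, unless another is named: electronic energy, B3LYP-D3(BJ)/def2-SVP, the gas phase; a barrier is measured from the separated molecules.

Take the shifts one level at a time, beginning with the two names closest to the geometry's own. Going from B3LYP-D3(BJ)/def2-SVP to B3LYP/6-31G(d)//B3LYP-D3(BJ)/def2-SVP, in electronic energy in the gas phase, raises the barrier, counted from the separated molecules, by 7.6 kcal/mol. Keep that name at the front and change the basis set: going from B3LYP-D3(BJ)/def2-SVP to B3LYP-D3(BJ)/def2-TZVP//B3LYP-D3(BJ)/def2-SVP, in electronic energy in the gas phase, raises the barrier, counted from the separated molecules, by 5.6 kcal/mol. What about a different name at the front? Going from B3LYP-D3(BJ)/def2-SVP to M06-2X/6-311+G(d,p)//B3LYP-D3(BJ)/def2-SVP, in electronic energy in the gas phase, raises the barrier, counted from the separated molecules, by 4.7 kcal/mol. Now take one more name, with one basis set and then another. Going from B3LYP-D3(BJ)/def2-SVP to ωB97X-D/6-311+G(d,p)//B3LYP-D3(BJ)/def2-SVP, in electronic energy in the gas phase, raises the barrier, counted from the separated molecules, by 6.2 kcal/mol. With the second basis set, going from B3LYP-D3(BJ)/def2-SVP to ωB97X-D/def2-TZVP//B3LYP-D3(BJ)/def2-SVP, in electronic energy in the gas phase, raises the barrier, counted from the separated molecules, by 9.5 kcal/mol.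

So how high is the barrier itself? Go through the levels in that same order. The geometry's own level puts it at a barrier of 10.6 kcal/mol at B3LYP-D3(BJ)/def2-SVP in the gas phase, in electronic energy, above the separated molecules. The next single point has a barrier of 18.2 kcal/mol at B3LYP/6-31G(d)//B3LYP-D3(BJ)/def2-SVP in the gas phase, in electronic energy, above the separated molecules. Then you read a barrier of 16.2 kcal/mol at B3LYP-D3(BJ)/def2-TZVP//B3LYP-D3(BJ)/def2-SVP in the gas phase, in electronic energy, above the separated molecules. After that stands a barrier of 15.3 kcal/mol at M06-2X/6-311+G(d,p)//B3LYP-D3(BJ)/def2-SVP in the gas phase, in electronic energy, above the separated molecules. Next comes a barrier of 16.8 kcal/mol at ωB97X-D/6-311+G(d,p)//B3LYP-D3(BJ)/def2-SVP in the gas phase, in electronic energy, above the separated molecules. The list closes with a barrier of 20.1 kcal/mol at ωB97X-D/def2-TZVP//B3LYP-D3(BJ)/def2-SVP in the gas phase, in electronic energy, above the separated molecules.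

And the reaction energy? Keep the order once more. The geometry's own level has a -29.1 kcal/mol reaction energy at B3LYP-D3(BJ)/def2-SVP in the gas phase, in electronic energy, between the separate, relaxed molecules of the two sides. The next single point has a -22.7 kcal/mol reaction energy at B3LYP/6-31G(d)//B3LYP-D3(BJ)/def2-SVP in the gas phase, in electronic energy, between the separate, relaxed molecules of the two sides. Then you read a -22.2 kcal/mol reaction energy at B3LYP-D3(BJ)/def2-TZVP//B3LYP-D3(BJ)/def2-SVP in the gas phase, in electronic energy, between the separate, relaxed molecules of the two sides. After that stands a -33.3 kcal/mol reaction energy at M06-2X/6-311+G(d,p)//B3LYP-D3(BJ)/def2-SVP in the gas phase, in electronic energy, between the separate, relaxed molecules of the two sides. Next comes a -33.1 kcal/mol reaction energy at ωB97X-D/6-311+G(d,p)//B3LYP-D3(BJ)/def2-SVP in the gas phase, in electronic energy, between the separate, relaxed molecules of the two sides. The list closes with a -29.5 kcal/mol reaction energy at ωB97X-D/def2-TZVP//B3LYP-D3(BJ)/def2-SVP in the gas phase, in electronic energy, between the separate, relaxed molecules of the two sides.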